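Question: for the step `c1csc([C:1]#[N+:9][O-:5])c1.COC(=O)[CH:3]=[CH2:7]>>COC(=O)[C@@H:3]1[O:5][N:9]=[C:1](c2cccs2)[CH2:7]1`, which bonds change, what does the transition state look like, and how high is the barrier?

Answer: two bonds have to form, C1-C7 and O5-C3. C7-C3 drops to a single bond. C1-N9 is drawn triple on the left and double on the right, and O5-N9 is drawn single on both sides. The step drawn here, read from left to right, is a 1,3-dipolar cycloaddition of a nitrile oxide to an alkene. Partner A is `[O-:5][N+:9]#[C:1]c1cccs1`, which bears C1, O5 and N9, and partner B is `[CH2:7]=[CH:3]C(=O)OC`, which bears C3 and C7.

Now the groups on the reacting atoms. C1 bears a thiophene ring. N9 carries the formal positive charge and O5 the formal negative one. C3 bears the ester group, and C7 is a methylene end. C1 joins C7 and O5 joins C3, so the chain of O5, N9 and C1 closes onto the two alkene carbons. The product `COC(=O)[C@H]1CC(c2cccs2)=NO1` holds a new ring of five atoms.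

The drawing leaves questions open. How long are the two new bonds at the saddle point? Do the changes run in one stage or in two? Which pairing of frontier orbitals lies closer?

The optimised saddle point has a single imaginary frequency of 382i cm-1. Its geometry shows 2.16 Å for C1-C7 and 2.40 Å for O5-C3 at the transition state. For comparison, the path has C1-C7 measuring 1.51 Å at the product end of the path and O5-C3 measuring 1.46 Å.

To put the changes on a scale: the bond orders are of Wiberg's kind, in the IAO basis and the charges are IAO charges, at B3LYP-D3(BJ)/def2-SVP. How far has each new bond come? C1-C7 stands at 32% of its change in bond order at the transition state, and O5-C3 stands at 20% of its change in bond order. The bonds drawn in the partners stand at a C1-N9 bond order of 2.03, a C7-C3 bond order of 1.62 and an O5-N9 bond order of 1.43.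

Where between reactant and product does this structure lie? The two forming bonds have made 26% of their change in bond order on average, and the saddle point is early. Is there an intermediate on the way? Along the path the bonds change in one stage.

Which way do electrons pass between the partners? The gap from the HOMO of partner A to the LUMO of partner B at B3LYP-D3(BJ)/def2-SVP, 4.9 eV, is smaller than the gap from the HOMO of partner B to the LUMO of partner A at B3LYP-D3(BJ)/def2-SVP, 5.9 eV. How does the charge on O5 respond as it nears C3? The calculation has O5 with a charge of -0.37 e at the reactant end of the path and O5 with a charge of -0.29 e at the transition state.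

Turning to energies, the level is ωB97X-D/def2-TZVP//B3LYP-D3(BJ)/def2-SVP in the gas phase, the energies are given in free energy (harmonic, 1 atm) and a barrier is counted from the complex of the two partners, unless something else is named. How high is the barrier? The calculation gives a barrier of 19.6 kcal/mol above the complex of the two partners, in free energy (harmonic, 1 atm) at ωB97X-D/def2-TZVP//B3LYP-D3(BJ)/def2-SVP in the gas phase.

What does it cost to bend each partner into shape? The electronic distortion energy of partner A at B3LYP-D3(BJ)/def2-SVP in the gas phase, 16.7 kcal/mol, is larger than that of partner B, 3.4 kcal/mol. The 16.7 kcal/mol of electronic energy to distort partner A, the 3.4 kcal/mol of electronic energy to distort partner B and the electronic interaction energy of -14.2 kcal/mol between them add up to the barrier of 5.9 kcal/mol in electronic energy above the separated molecules at B3LYP-D3(BJ)/def2-SVP in the gas phase.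

Where does the step end? The path closes with a reaction energy that comes to -32.5 kcal/mol between the minima at the two ends of the path, in free energy (harmonic, 1 atm) at ωB97X-D/def2-TZVP//B3LYP-D3(BJ)/def2-SVP in the gas phase.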